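Question: what does it cost to turn the ketone `[O:2]=[C:1]1[CH2:5]O[C@H]2C[C@@H]12` into the fused epoxide `C1[C@H]2[C@@H]3O[C@@H]3O[C@@H]12` in one step, and what does the transition state look like?

The forecaster thought first of a hydrogen shift tied to a ring closure. As drawn, H5 sits on C5, the carbon next to the carbonyl carbon C1. In the product the former H5 sits on C1, and the carbonyl oxygen O2 bridges C1 and C5 in a three-membered ring. The bond C5-H5 breaks, the bonds C1-H5 and O2-C5 form, and O2-C1 drops to a single bond. The labelled equation is `C1[C@@H]2O[CH2:5][C:1](=[O:2])[C@H]12>>C1[C@@H]2O[C@H:5]3[O:2][C@H:1]3[C@H]12`.

The forecaster reasoned that the reactant is a stable ring ketone. It reasoned that the product, a small oxygen ring fused onto a bicycle that already carries a cyclopropane, should lie high in energy. The forecaster pictured the migrating hydrogen in a bridging position, weakly bound to both carbons, and it expected such a passage to be costly in itself. A very high barrier was therefore expected. The forecaster argued that so endothermic a step should have a late transition state. The hydrogen should then be mostly handed over, though C5-H5 was expected to be only moderately stretched. The forecaster expected O2-C5 to be inside bonding range, though still stretched against an epoxide bond.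

Now the computed geometry. The reacting atoms C1, O2, C5 and H5 make up a ring of four atoms at the saddle point. On the side of the departing hydrogen, the optimised structures show a C5-H5 distance of 1.11 Å at the reactant end of the path and a C5-H5 distance of 1.94 Å at the transition state. The forecast of 1.30 Å for C5-H5 was 0.64 Å too short. The hydrogen's new partner is found with a C1-H5 distance of 1.19 Å, against a C1-H5 distance of 1.10 Å at the product end of the path. For the closing epoxide bond the saddle point has an O2-C5 distance of 2.42 Å at the transition state, and the finished ring has an O2-C5 distance of 1.41 Å at the product end of the path. On this distance, the blind forecast of 1.85 Å for O2-C5 at the transition state was 0.57 Å too short.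

The next matter is the height of the step, and a convention is needed: unless something else is named, an energy here is an electronic energy at ωB97M-V/def2-TZVP on geometries from B3LYP-D3(BJ)/def2-SVP in the gas phase, and a barrier is counted from the minimum at the reactant end of the path. The two ends of the path are separated by a reaction energy of 20.9 kcal/mol in electronic energy between the minima at the two ends of the path at ωB97M-V/def2-TZVP//B3LYP-D3(BJ)/def2-SVP in the gas phase. Two other functionals are at hand for the climb: they give a 69.3 kcal/mol barrier in electronic energy above the minimum at the reactant end of the path at B3LYP-D3(BJ)/def2-SVP in the gas phase and a 70.1 kcal/mol barrier in electronic energy above the minimum at the reactant end of the path at M06-2X/def2-TZVP//B3LYP-D3(BJ)/def2-SVP in the gas phase. The calculation then finds a 69.1 kcal/mol barrier in electronic energy above the minimum at the reactant end of the path at ωB97M-V/def2-TZVP//B3LYP-D3(BJ)/def2-SVP in the gas phase. The blind forecast of 80.0 kcal/mol for the barrier in electronic energy above the minimum at the reactant end of the path at ωB97M-V/def2-TZVP//B3LYP-D3(BJ)/def2-SVP in the gas phase was 10.9 kcal/mol too high.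

What remains is how far each bond has come at the saddle point. One definition: by bond order is meant the Wiberg bond order in the IAO basis, by charge the IAO charge, at B3LYP-D3(BJ)/def2-SVP. In these terms C5-H5 has covered 89% of the way to its product bond order at the transition state, and C1-H5 has covered 78% of the way to its product bond order. For the oxygen bridge, O2-C5 has covered 24% of the way to its product bond order. As to the sequence, along the path O2-C5 lags behind C1-H5, and the path runs in one stage. Over all of them, the three forming and breaking bonds have made 64% of their change in bond order on average at the transition state. On the position of the saddle point, the blind forecast that the transition state would be late holds: this is a late transition state.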